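Look first at the drawn molecule, `[C-:5]#[N+:7][c:8]1ccccc1C[Si](C)(C)C`. The ring carbon C8 carries N7, and N7 is triple-bonded to the terminal carbon C5; N7 bears the formal plus charge and C5 the formal minus charge. On the ring carbon next to C8 sits a methylene group, and that methylene group carries a trimethylsilyl group. Now you look at the product, `C[Si](C)(C)Cc1cccc[c:8]1[C:5]#[N:7]`. Here C8 carries C5, C5 is triple-bonded to N7, and the formal charges are gone. What has to change? The C8-C5 bond forms and the C8-N7 bond breaks.

The step drawn here, read from left to right, is a rearrangement of an isocyanide to a nitrile.

The saddle point and the minima on both sides were optimised at B3LYP-D3(BJ)/def2-SVP, and each other level below is a single point on those geometries. Two questions are open. How high is the barrier, and how far does its number differ from level to level?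

One convention comes before any number: unless something else is named, an energy here is an electronic energy at B3LYP-D3(BJ)/def2-SVP in the gas phase, and a barrier is counted from the reactant at its lowest located minimum. The calculation finds a 42.4 kcal/mol barrier in electronic energy above the reactant at its lowest located minimum at B3LYP-D3(BJ)/def2-SVP in the gas phase. And the two sides of the step? Between them stands a reaction energy in electronic energy between the separate, relaxed molecules of the two sides at B3LYP-D3(BJ)/def2-SVP in the gas phase that comes to -19.4 kcal/mol.

Now for the other levels, one by one. Begin with B3LYP/def2-SVP: what happens to the number there? There you find a 42.0 kcal/mol barrier in electronic energy above the reactant at its lowest located minimum at B3LYP/def2-SVP//B3LYP-D3(BJ)/def2-SVP in the gas phase. Set that beside the geometry's own level: going from B3LYP-D3(BJ)/def2-SVP to B3LYP/def2-SVP//B3LYP-D3(BJ)/def2-SVP, in electronic energy in the gas phase, moves the barrier, counted from the reactant at its lowest located minimum, by 0.4 kcal/mol, which counts as about the same. The two sides of the step come out with a reaction energy in electronic energy between the separate, relaxed molecules of the two sides at B3LYP/def2-SVP//B3LYP-D3(BJ)/def2-SVP in the gas phase that comes to -19.7 kcal/mol.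

Change the basis set: what does B3LYP/6-31G(d) give? Here you have a 38.9 kcal/mol barrier in electronic energy above the reactant at its lowest located minimum at B3LYP/6-31G(d)//B3LYP-D3(BJ)/def2-SVP in the gas phase. As for the shift, going from B3LYP-D3(BJ)/def2-SVP to B3LYP/6-31G(d)//B3LYP-D3(BJ)/def2-SVP, in electronic energy in the gas phase, lowers the barrier, counted from the reactant at its lowest located minimum, by 3.5 kcal/mol. The two sides now stand at a reaction energy in electronic energy between the separate, relaxed molecules of the two sides at B3LYP/6-31G(d)//B3LYP-D3(BJ)/def2-SVP in the gas phase that comes to -21.7 kcal/mol.

Keep that basis set and change the functional: what does M06-2X/6-31G(d) give? Now you have a 38.6 kcal/mol barrier in electronic energy above the reactant at its lowest located minimum at M06-2X/6-31G(d)//B3LYP-D3(BJ)/def2-SVP in the gas phase. Against the starting level, going from B3LYP-D3(BJ)/def2-SVP to M06-2X/6-31G(d)//B3LYP-D3(BJ)/def2-SVP, in electronic energy in the gas phase, lowers the barrier, counted from the reactant at its lowest located minimum, by 3.8 kcal/mol. For the two sides you have a reaction energy in electronic energy between the separate, relaxed molecules of the two sides at M06-2X/6-31G(d)//B3LYP-D3(BJ)/def2-SVP in the gas phase that comes to -19.8 kcal/mol.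

Two levels remain, and they share a basis set: what do PBE0-D3(BJ)/def2-TZVP and ωB97X-D/def2-TZVP give? Take them in that order. The first yields a 38.7 kcal/mol barrier in electronic energy above the reactant at its lowest located minimum at PBE0-D3(BJ)/def2-TZVP//B3LYP-D3(BJ)/def2-SVP in the gas phase. Its shift? Going from B3LYP-D3(BJ)/def2-SVP to PBE0-D3(BJ)/def2-TZVP//B3LYP-D3(BJ)/def2-SVP, in electronic energy in the gas phase, lowers the barrier, counted from the reactant at its lowest located minimum, by 3.7 kcal/mol. Its two sides stand at a reaction energy in electronic energy between the separate, relaxed molecules of the two sides at PBE0-D3(BJ)/def2-TZVP//B3LYP-D3(BJ)/def2-SVP in the gas phase that comes to -21.5 kcal/mol. The second yields a 39.9 kcal/mol barrier in electronic energy above the reactant at its lowest located minimum at ωB97X-D/def2-TZVP//B3LYP-D3(BJ)/def2-SVP in the gas phase. And its shift? Going from B3LYP-D3(BJ)/def2-SVP to ωB97X-D/def2-TZVP//B3LYP-D3(BJ)/def2-SVP, in electronic energy in the gas phase, lowers the barrier, counted from the reactant at its lowest located minimum, by 2.5 kcal/mol. Its two sides close the list with a reaction energy in electronic energy between the separate, relaxed molecules of the two sides at ωB97X-D/def2-TZVP//B3LYP-D3(BJ)/def2-SVP in the gas phase that comes to -20.6 kcal/mol.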